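The bonds to be made and broken are read off the reaction as drawn, `N[CH:7]=[O:3].C[CH:4]([OH:9])[CH:6](C)N>>C[CH:4]=[O:9].C[CH:6](N)[CH:7](N)[OH:3]`: C7-C6 and O3-H9 form, and C6-C4 and H9-O9 break. One partner, `N[CH:7]=[O:3]`, offers C7, which bears an amino group and a double bond to O3. The other partner, `C[CH:4]([OH:9])[CH:6](C)N`, is a short chain: C4 carries a methyl group and the hydroxyl group made of O9 and H9, and C6, bonded to C4, carries a methyl group and an amino group. The hydrogen H9 has to pass from O9 to O3, and the carbon C6 has to pass from C4 to C7. C4-O9 rises to a double bond, and C7-O3 drops to a single bond. C4 and O9 leave as `C[CH:4]=[O:9]`. The remaining atoms make up `C[CH:6](N)[CH:7](N)[OH:3]`, in which C7 carries the amino group, the hydroxyl group made of O3 and the former H9, and the bond to C6. At the transition state the reacting atoms form a ring of six atoms, which runs O3, H9, O9, C4, C6, C7 and back to O3.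

Three things are open. How high is the barrier to this exchange? Where along the path does the transition state lie? And do the bonds change together, or one after the other?

What follows is electronic energy at B3LYP-D3(BJ)/def2-SVP in the gas phase wherever nothing else is named, with each barrier counted from the complex of the two partners. Bond orders are Wiberg bond orders in the IAO basis.

Two sites of the ring carry the story: H9, between O9 and O3, and C6, between C4 and C7. In the calculation, at 49% of the stretch of the path in which the bonds change the electronic energy at B3LYP-D3(BJ)/def2-SVP in the gas phase is 64.2 kcal/mol above the complex of the two partners, with C7-C6 at 2.64 Å (bond order 0.05), O3-H9 at 1.43 Å (0.22), C6-C4 at 2.51 Å (0.60), H9-O9 at 1.01 Å (0.64).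

The next place to look is the top of the profile. The transition state lies at 64% of the stretch of the path in which the bonds change. On the position of this saddle point, judged by how far the bond changes have come, the transition state is late. The climb comes out as a barrier of 74.8 kcal/mol in electronic energy above the complex of the two partners at B3LYP-D3(BJ)/def2-SVP in the gas phase. Beside it stands a barrier of 84.6 kcal/mol in electronic energy above the complex of the two partners at ωB97M-V/def2-TZVP//B3LYP-D3(BJ)/def2-SVP in the gas phase.

The sequence of events comes next. Along the path the bonds change in one stage. In detail, along the path C6-C4 changes before C7-C6, and along the path O3-H9 changes before C7-C6. For the hydrogen in transit, along the path H9-O9 and O3-H9 change together.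

Past the saddle point, the atoms to look at are C7 and C6, the ends of the new carbon-carbon bond, and C4, the atom that C6 gives up. Then, on the computed path, at 76% of the stretch of the path in which the bonds change the electronic energy at B3LYP-D3(BJ)/def2-SVP in the gas phase is 71.8 kcal/mol above the complex of the two partners, with C7-C6 at 2.27 Å (bond order 0.50), O3-H9 at 0.99 Å (0.71), C6-C4 at 2.92 Å (0.09), H9-O9 at 1.59 Å (0.15). The point at 76% of that stretch is not the path's end: its energy stands 59.9 kcal/mol above the minimum at the product end of the path. The calculation gives a reaction energy of 11.9 kcal/mol in electronic energy between the minima at the two ends of the path at B3LYP-D3(BJ)/def2-SVP in the gas phase.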